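Study notes on one step: `[NH:8]=[NH:7].C/[N:4]=[CH:1]/c1ccc(Cl)cc1>>C[NH:4][CH2:1]c1ccc(Cl)cc1.[N:8]#[N:7]`. The first thing the forecaster thought was that the nitrogen-nitrogen triple bond on the product side should make this step strongly exothermic.

The step drawn here, read from left to right, is a transfer of two hydrogens from cis-diimide to an imine. Partner A is `[NH:8]=[NH:7]`, which bears N8, N7, H8 and H7, and partner B is `C/[N:4]=[CH:1]/c1ccc(Cl)cc1`, which bears C1 and N4. Reading the drawing: H8 leaves N8 and ends on C1; H7 leaves N7 and ends on N4. So H8-C1 and H7-N4 form, while H8-N8 and N7-H7 break. N8 and N7 leave as dinitrogen. C1 keeps the chloro-substituted ring and N4 keeps its methyl group.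

The forecaster reasoned that the driving force would pull the transition state toward the reactant side. It reasoned that the same force should keep the barrier in check even with two bonds to break. The forecaster assumed the transfer to be symmetry-allowed, which should help the barrier as well. The forecaster reasoned that the chloro-substituted ring should make C1 slightly more willing to take H8, and that the methyl group should make N4 basic enough to take H7. The forecaster pictured H8 moving with hydride character and H7 with proton character. It argued that the new bond to nitrogen should form more readily than the new bond to carbon. It concluded that H8-C1 should still be long at the transition state and that N7-H7 should be only moderately stretched. The forecaster inferred that long forming bonds and modestly extended breaking bonds would mark the transition state as early.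

On to the calculation, and to the geometry. The optimised structure puts H8-C1 at 1.70 Å at the transition state. The forecast of 1.45 Å for H8-C1 came out 0.25 Å too short. The bond that H7 leaves runs from N7-H7 at 1.06 Å at the reactant end of the path to N7-H7 at 1.20 Å at the transition state. The forecast of 1.25 Å for N7-H7 came out 0.05 Å too long, which counts as a hit. The other two bonds of the exchange stand at H7-N4 at 1.40 Å and H8-N8 at 1.14 Å.

Now the energy. Barriers are counted from the complex of the two partners; unless something else is named they are given in electronic energy, in the gas phase, at ωB97M-V/def2-TZVP//B3LYP-D3(BJ)/def2-SVP. The two ends of the path are separated by a reaction energy of -67.0 kcal/mol in electronic energy between the minima at the two ends of the path at ωB97M-V/def2-TZVP//B3LYP-D3(BJ)/def2-SVP in the gas phase. The climb comes out as a 9.4 kcal/mol barrier in electronic energy above the complex of the two partners at ωB97M-V/def2-TZVP//B3LYP-D3(BJ)/def2-SVP in the gas phase. The blind forecast of 22.0 kcal/mol for the barrier in electronic energy above the complex of the two partners at ωB97M-V/def2-TZVP//B3LYP-D3(BJ)/def2-SVP in the gas phase came out 12.6 kcal/mol too high.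

Next, the cost of deforming each partner. The electronic distortion energy of partner A at B3LYP-D3(BJ)/def2-SVP in the gas phase, 11.6 kcal/mol, is larger than that of partner B, 4.5 kcal/mol. Set beside it is an electronic interaction energy of -22.4 kcal/mol between the two distorted partners at the transition state at B3LYP-D3(BJ)/def2-SVP in the gas phase.

Last question: how far have the bonds come? By bond order is meant the Wiberg bond order in the IAO basis, by charge the IAO charge, at B3LYP-D3(BJ)/def2-SVP. At the transition state, H8-N8 and H8-C1 are about equally far along, and at the transition state, N7-H7 and H7-N4 are about equally far along. The four forming and breaking bonds have made 25% of their change in bond order on average at the transition state, with a synchronicity of 0.83 at the transition state. The blind forecast that the transition state would be early holds: the saddle point is early.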